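`CC(C)C/[CH:2]=[CH:1]/[CH2:8][SiH3:3]`

The bond Si3-C2 forms and the bond Si3-C8 breaks. Between these two carbon atoms the double bond changes place: C8-C1 rises to a double bond, and C1-C2 drops to a single bond. The whole change, with its labelled atoms, is `CC(C)C/[CH:2]=[CH:1]/[CH2:8][SiH3:3]>>CC(C)C[C@@H:2]([CH:1]=[CH2:8])[SiH3:3]`.

The reactant, `CC(C)C/[CH:2]=[CH:1]/[CH2:8][SiH3:3]`, is an open-chain alkene in which the three reacting carbons stand in a row: C2, C1 and C8. C8 is a methylene carbon. It carries two hydrogens and the silyl group, and it is joined to C1. Si3 bears three hydrogens, and C8 is its one carbon neighbour. C1 and C2 are the two carbons of the double bond, and each has one hydrogen. C1 has no substituent other than that hydrogen. C2 carries the isobutyl group, attached through its methylene carbon; the chain then reaches a methine carbon with two methyl groups. As drawn, the isobutyl group and C8 stand trans across the double bond.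

The product, `[CH2:8]=[CH:1][C@@H:2]([SiH3:3])CC(C)C`, is an isomer of the reactant. Si3 has moved with its three hydrogens from one end of the three-carbon row to the other, and C1 remains bonded to both C2 and C8. C2 now has four different neighbours: its hydrogen, the isobutyl group, the silyl group and C1. It is therefore a stereocentre, drawn with one defined configuration. C1 and C8 make up a terminal vinyl group, with C8 as its methylene end, and this vinyl group hangs on C2. The isobutyl group stays on C2, with its atoms connected as in the reactant.

This reaction's class has a card, which rests on 33 reactions of our own computing; each is, as drawn, a 1,3-silyl shift of an allylsilane, and has a path that joins its two ends; all of them start from an (E)- or (Z)-3-substituted allylsilane with three hydrogens on silicon, an (E)-3-substituted allyldimethylsilane, or an (E)-crotylsilane with two hydrogens and an aryl or tert-butyl group on silicon; the same holds of this reaction, which is not one of them. Energies are electronic energies at ωB97M-V/def2-TZVP//B3LYP-D3(BJ)/def2-SVP in the gas phase; a barrier counts from the minimum at the reactant end of the path. On the card the middle eight tenths of the barriers run from 45.4 kcal/mol to 49.9 kcal/mol, around a median of 47.1 kcal/mol: that median is the estimate for this reaction. As an estimate for a member left out, the median of the others has a mean absolute error of 1.8 kcal/mol; for 76% of the members it lies within two kcal/mol. This reaction's barrier from the calculation itself is 48.4 kcal/mol. This barrier lies inside the span in which eight of ten of the card's barriers lie. The estimate came out 1.3 kcal/mol too low, a miss about as large as the card's mean error of 1.8 kcal/mol. At the saddle point, Si3-C2: between 2.29 Å and 2.40 Å in eight of ten of the card's reactions, 2.36 Å in their median, which is the estimate, 2.31 Å in the calculation, 0.05 Å apart; Si3-C8: between 2.33 Å and 2.49 Å in eight of ten of the card's reactions, 2.37 Å in their median, which is the estimate, 2.32 Å in the calculation, 0.05 Å apart. Judged by how far the bond changes have come, the transition state is central.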